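Here is the problem on the board: for `N[C:7]1=[N+:2]([CH2-:1])[C@@H:5]1[OH:9]>>N/[C:7](=[N:2]\[CH3:1])[CH:5]=[O:9]`, how high is the barrier above the reactant, and what are the lengths of O9-H9, N2-C5 and C1-H9 at the transition state? We want the answer in one convention. The saddle point and the energies at B97-D3/def2-mSVP are those of the data set of Grambow, Pattanaik and Green: electronic energies with zero-point energy in the gas phase, each side as the set optimised it. The set checked that the motion of the imaginary mode fits the bonds that change and reports no path followed down from the saddle point. Bond orders (Wiberg, IAO basis) and IAO charges are ours, at B3LYP-D3(BJ)/def2-SVP on the set's geometries, as is any energy named at that level. The set lists the step the other way round, so the barrier at the set's level is counted from the set's energies of the saddle point and of the side told here as the reactant.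

We read the structures. The reactant `[CH2-:1][N+:2]1=[C:7](N)[C@H:5]1[OH:9]` is a three-membered ring of N2, C7 and C5. N2 carries a formal positive charge and an exocyclic methylene carbon, C1, with a formal negative charge. C5 carries the hydroxyl group, O9 with H9, and C7 carries the amino group. The product `[CH3:1]/[N:2]=[C:7](\N)[CH:5]=[O:9]` is an open chain with a methyl group on N2 and an aldehyde at C5. So O9-H9 breaks, N2-C5 breaks and C1-H9 forms. The reacting atoms C1, N2, C5, O9 and H9 close a ring of five atoms at the transition state.

Where does H9 sit between O9 and C1, and how open is the small ring there? The optimised saddle point has lengths of 1.12 Å for O9-H9 and 1.61 Å for N2-C5 and 1.73 Å for C1-H9 at the transition state. For contrast, we have O9-H9 measuring 0.98 Å in the reactant and N2-C5 measuring 1.51 Å.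

How far have the bonds come in bond order? We find that O9-H9 has made 33% of its change in bond order at the transition state, and N2-C5 has made 17% of its change in bond order. For the new bond, C1-H9 has made 30% of its change in bond order. Of the two breaking bonds: at the transition state, N2-C5 is less advanced than O9-H9. What kind of transition state is it, then? Over all three, the three forming and breaking bonds have made 27% of their change in bond order on average at the transition state, and this is an early transition state.

How high is the climb? The calculation gives a barrier of 3.9 kcal/mol above the reactant. What does the ring opening with the hydrogen shift return? The two sides are set apart by a -75.8 kcal/mol reaction energy. And how high is the way back? The computed energies show a reverse barrier above the product that comes to 79.6 kcal/mol.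

The answer: a barrier of 3.9 kcal/mol above the reactant at B97-D3/def2-mSVP; O9-H9 at 1.12 Å and N2-C5 at 1.61 Å and C1-H9 at 1.73 Å at the transition state.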